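Bonds to make and break in `Fc1cccc(C[CH:1]=[O+:2][BH3-:6])c1>>Fc1cccc(C[CH2:1][O:2][BH2:6])c1`: H6-C1 forms and B6-H6 breaks in the same step, with H6 going from boron to carbon inside one molecule. Now the reactant, piece by piece, for my own later use. It is an aldehyde bound through its carbonyl oxygen to borane, a Lewis adduct. O2 is that oxygen and carries the formal plus charge. B6, attached to O2, carries the formal minus charge and three hydrogens, H6 among them. C1 is the carbonyl carbon, double-bonded to O2, and it bears one hydrogen of its own and a methylene group. That methylene links C1 to a benzene ring, which has a fluorine meta to the methylene. B6 and C1 are both bonded to O2, so H6 moves between two neighbours of the same oxygen. In the product, C1-O2 drops to a single bond, and C1 now holds the former H6 beside its original hydrogen. O2 and B6 carry no formal charge any more, and B6 keeps two hydrogens.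

This reaction's class has a card (a summary in numbers, counted over reactions of one class), which rests on 44 reactions of our own computing; each is, as drawn, a hydride shift from boron to carbon in the Lewis adduct of a borane and a carbonyl compound; all of them start from the adduct of an aldehyde whose formyl group stands on a CH2 group, and borane or dimethylborane, and have their barrier counted from that adduct, not from the free reactants. A barrier counts from the minimum at the reactant end of the path; all energies are electronic, at ωB97M-V/def2-TZVP//B3LYP-D3(BJ)/def2-SVP in the gas phase. On the card the middle eight tenths of the barriers run from 9.7 kcal/mol to 14.0 kcal/mol, around a median of 12.6 kcal/mol. Tried on its own members, each left out in turn, the median of the others misses the calculated barrier by 1.6 kcal/mol on the mean; 73% of these estimates lie within two kcal/mol. For this reaction, left out of the count, the card says 12.5 kcal/mol. 13.6 kcal/mol is the barrier from this reaction's own calculation. This barrier lies inside the span in which eight of ten of the card's barriers lie. By 1.1 kcal/mol the estimate is too low: a miss smaller than the card's mean error, 1.6 kcal/mol. At the saddle point, H6-C1 measures 1.92 Å to 2.12 Å in eight of ten of the card's reactions, 2.03 Å by the card's estimate and 2.11 Å in the calculation; B6-H6 measures 1.24 Å to 1.26 Å in eight of ten of the card's reactions, 1.25 Å by the card's estimate and 1.24 Å in the calculation.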